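Start with what you can read off the drawing: `N[C:5]1([NH2:4])C[CH:1]1[CH:9]=[CH2:8]>>[H]/[N:4]=[C:5](/N)C/[CH:1]=[CH:9]/[CH3:8]`. What sits at the reacting atoms? C5 carries two amino groups, one of them the nitrogen N4 with its hydrogen H4, and its neighbour C1 carries one hydrogen and a vinyl group made of C9 and C8. A carbon-hydrogen bond forms, a carbon-carbon bond breaks, a hydrogen-nitrogen bond breaks, a carbon-carbon single bond becomes a double bond, a carbon-nitrogen single bond becomes a double bond and a carbon-carbon double bond becomes a single bond: this pattern the step shares with the other members of its class, steps that start from one molecule, all from two public data sets, all recomputed alike. For the class it counts which bonds change and which of them share an atom, nothing else in the molecule; no member has more than 10 non-hydrogen atoms.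

What is the reactant, then? It is a cyclopropane, a ring of three carbons. A methylene carbon closes it between C5 and C1. Which bonds change? C5-C1 breaks, and the ring opens. N4-H4 breaks, and C8-H4 forms at the terminal carbon of the vinyl group. C5-N4 rises to a double bond, C1-C9 rises to a double bond, and C9-C8 drops to a single bond. At the saddle point, H4, N4, C5, C1, C9 and C8 form a ring of six atoms. And what do you have at the end? The product is an open-chain amidine: N4 keeps one hydrogen, C5 keeps its other amino group, C1 and C9 each bear one hydrogen, and C8 is now a methyl carbon.

Both barriers are electronic energies in the gas phase, counted from the minimum at the reactant end of the path, on geometries from B3LYP-D3(BJ)/def2-SVP. 33.9 kcal/mol at B3LYP/def2-SVP, 31.2 kcal/mol at B3LYP-D3(BJ)/def2-SVP: this step's barrier moves by -2.7 kcal/mol between the two. For that change the class's median is -0.8 kcal/mol over 62 steps computed alike; eight of ten lie between -1.5 kcal/mol and -0.2 kcal/mol; this step lies under the lower end of that span. Add the class's median to a barrier at B3LYP/def2-SVP: in eight of ten or more of these steps the sum lay within 0.7 kcal/mol of the barrier at B3LYP-D3(BJ)/def2-SVP; on a next step of the class allow for as much. Taken as it is, this step's barrier at B3LYP/def2-SVP misses the one at B3LYP-D3(BJ)/def2-SVP by 2.7 kcal/mol; with the median added the sum reads 33.1 kcal/mol and misses by 1.9 kcal/mol: outside the allowance. This step belongs to the 62 steps counted.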